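Start with what sits at the reacting atoms in the drawing: `COC(=O)c1ccc([C:3]2=[CH:6][O:7][C:2]2(C)C)cc1>>COC(=O)c1ccc([C:3]([CH:6]=[O:7])=[C:2](C)C)cc1`. The step drawn here, read from left to right, is a four-electron ring opening of a 2H-oxete.

The reactant is a four-membered ring with one oxygen in it. Its atoms run C3, C6, O7, C2, and the one double bond of the ring lies between C3 and C6. C3 carries a benzene ring, and that benzene ring has a methyl ester at the position para to C3. C6 carries one hydrogen. C2 is the saturated ring carbon, with two methyl groups on it. O7 has only its two ring neighbours, C6 and C2, and no group of its own.

The product is open-chain at these atoms: an unsaturated aldehyde with the same aryl group. O7-C2 breaks, and it is the one bond on the drawing that is lost outright. O7-C6 rises to a double bond, which makes C6, with its hydrogen, the aldehyde carbon and leaves O7 terminal. C6-C3 drops to a single bond. C3-C2 rises to a double bond, and this new alkene has four carbon substituents: the aryl group and the aldehyde carbon on C3, the two methyl groups on C2.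

Every barrier is taken from the reactant at its lowest located minimum; one level serves throughout, B3LYP-D3(BJ)/def2-SVP, and the energies are electronic; a solvent model enters by single points alone, on the geometries optimised in the gas phase. From the gas phase to a conductor-like polarizable continuum model of acetonitrile this step's barrier goes from 24.0 kcal/mol to 21.7 kcal/mol: a change of -2.3 kcal/mol. Taking the 318 counted steps of the class together, this change of medium moves the barrier by -1.7 kcal/mol in the median; -2.4 kcal/mol to -0.8 kcal/mol covers eight of ten steps; this step belongs to those counted and lies within that span. Should a further step of the class come up, the barrier in the gas phase less 1.7 kcal/mol serves as the estimate of the one in the conductor-like model of acetonitrile; the margin on that is 0.9 kcal/mol, the farthest that the span runs from its median; what the margin covers is the shift's spread among the counted steps, not a model's error; more than half of the median shift is margin here (0.9 kcal/mol of 1.7 kcal/mol): the direction carries to a further step, the size much less so. Carried out on this step, the rule gives 24.0 kcal/mol less 1.7 kcal/mol, that is 22.3 kcal/mol; the barrier computed in the conductor-like model of acetonitrile is 21.7 kcal/mol, so that 0.6 kcal/mol lies between the two, inside the margin; without the 1.7 kcal/mol of the rule the gap is 2.3 kcal/mol.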